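What sits on the atoms that react? The step as drawn is `[CH2:1]=[CH:7][O-:9].CN1C(=O)[CH:8]=[CH:3][C:5]1=O>>CN1C(=O)[C@H:8]([CH2:1][CH:7]=[O:9])[CH:3]=[C:5]1[O-]`. C1 is a bare methylene end, double-bonded to C7, and C7 bears one hydrogen and O9, which carries the formal negative charge. The other partner is a five-membered ring that holds a nitrogen with a methyl group and two carbonyl groups. C8 and C3 are double-bonded to each other and bear one hydrogen each. C8 sits next to one carbonyl carbon, and C3 sits next to the other, C5.

What must change, going by the drawing? The C1-C8 bond forms. C1-C7 drops to a single bond and C7-O9 rises to a double bond, which leaves an aldehyde group at the end of the new chain. In the ring, C8-C3 drops to a single bond and C3-C5 rises to a double bond, and the bond from C5 to its oxygen drops to a single bond, so that this oxygen carries the negative charge in the product.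

As drawn, from left to right, this step is a Michael addition of an enolate or phenolate through carbon.

How easy should that be? The drawing alone gives no height, so all that can be had at this point is an expectation. The forecaster reasoned that the two carbonyl groups flanking the alkene should make a strongly activated acceptor. The forecaster judged that the unsubstituted C1 should meet scant resistance. The forecaster assumed that the polar medium would solvate the charge well at both ends. From these points the forecaster expected an easy passage over the saddle point. For the overall energy, the forecaster reasoned that a new carbon-carbon single bond would be bought with one carbon-carbon pi bond, and that a carbon-oxygen pi bond would come back on the aldehyde side. It expected the product anion to be stabilised at least as well as the starting anion. The forecaster concluded that the step should run downhill.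

Can any of that be checked? A number is needed for that, and a number says nothing until its terms are fixed. Energies are given in electronic energy at ωB97M-V/def2-TZVP//B3LYP-D3(BJ)/ma-def2-SVP (with p functions on hydrogen) in a conductor-like polarizable continuum model of dimethyl sulfoxide and a barrier is counted from the complex of the two partners, unless something else is named; the geometries were optimised in that medium too.

How high, then, is the saddle point? The calculation gives a barrier of 4.2 kcal/mol in electronic energy above the complex of the two partners at ωB97M-V/def2-TZVP//B3LYP-D3(BJ)/ma-def2-SVP (with p functions on hydrogen) in a conductor-like polarizable continuum model of dimethyl sulfoxide. The blind forecast of 7.0 kcal/mol for the barrier in electronic energy above the complex of the two partners at ωB97M-V/def2-TZVP//B3LYP-D3(BJ)/ma-def2-SVP (with p functions on hydrogen) in a conductor-like polarizable continuum model of dimethyl sulfoxide came out 2.8 kcal/mol too high.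

Is that the barrier, or one barrier among several? The same saddle point and the same complex can be weighed in other kinds of energy. With zero-point energy included, the saddle point stands at a barrier of 4.4 kcal/mol in electronic energy with zero-point energy above the complex of the two partners at ωB97M-V/def2-TZVP//B3LYP-D3(BJ)/ma-def2-SVP (with p functions on hydrogen) in a conductor-like polarizable continuum model of dimethyl sulfoxide. Enthalpy gives a barrier of 3.8 kcal/mol in enthalpy above the complex of the two partners at ωB97M-V/def2-TZVP//B3LYP-D3(BJ)/ma-def2-SVP (with p functions on hydrogen) in a conductor-like polarizable continuum model of dimethyl sulfoxide. The harmonic free energy comes to a barrier of 5.0 kcal/mol in free energy (harmonic, 1 atm) above the complex of the two partners at ωB97M-V/def2-TZVP//B3LYP-D3(BJ)/ma-def2-SVP (with p functions on hydrogen) in a conductor-like polarizable continuum model of dimethyl sulfoxide.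

What about the soft vibrations? The treatment of low modes after Grimme gives each vibration an entropy between that of a harmonic oscillator and that of a free rotor, closer to the rotor the softer the vibration, while zero-point energy and enthalpy stay harmonic. That treatment yields a barrier of 4.9 kcal/mol in free energy (low modes after Grimme, 1 atm) above the complex of the two partners at ωB97M-V/def2-TZVP//B3LYP-D3(BJ)/ma-def2-SVP (with p functions on hydrogen) in a conductor-like polarizable continuum model of dimethyl sulfoxide.

Does the standard state count for anything? The harmonic treatment on the other standard state yields a barrier of 5.0 kcal/mol in free energy (harmonic, 1 M) above the complex of the two partners at ωB97M-V/def2-TZVP//B3LYP-D3(BJ)/ma-def2-SVP (with p functions on hydrogen) in a conductor-like polarizable continuum model of dimethyl sulfoxide. With the low modes after Grimme, that standard state yields a barrier of 4.9 kcal/mol in free energy (low modes after Grimme, 1 M) above the complex of the two partners at ωB97M-V/def2-TZVP//B3LYP-D3(BJ)/ma-def2-SVP (with p functions on hydrogen) in a conductor-like polarizable continuum model of dimethyl sulfoxide.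

One more thing has to be asked: how far does the height hang on the functional? With the saddle point and the minima on both sides kept as optimised at B3LYP-D3(BJ)/ma-def2-SVP (with p functions on hydrogen), the barrier in electronic energy above the complex of the two partners in a conductor-like polarizable continuum model of dimethyl sulfoxide comes to 1.8 kcal/mol at B3LYP-D3(BJ)/ma-def2-SVP (with p functions on hydrogen), 0.9 kcal/mol at PBE0-D3(BJ)/def2-TZVP, 3.7 kcal/mol at ωB97X-D/def2-TZVP and 4.2 kcal/mol at ωB97M-V/def2-TZVP.

Where does the step lead? The path ends at a reaction energy of -15.1 kcal/mol in electronic energy between the minima at the two ends of the path at B3LYP-D3(BJ)/ma-def2-SVP (with p functions on hydrogen) in a conductor-like polarizable continuum model of dimethyl sulfoxide. The step ends at a reaction energy of -18.8 kcal/mol in electronic energy between the minima at the two ends of the path at ωB97M-V/def2-TZVP//B3LYP-D3(BJ)/ma-def2-SVP (with p functions on hydrogen) in a conductor-like polarizable continuum model of dimethyl sulfoxide. The blind forecast of -15.0 kcal/mol for the reaction energy in electronic energy between the minima at the two ends of the path at ωB97M-V/def2-TZVP//B3LYP-D3(BJ)/ma-def2-SVP (with p functions on hydrogen) in a conductor-like polarizable continuum model of dimethyl sulfoxide came out 3.8 kcal/mol too high.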